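`[CH2:7]=[N+:8]=[N-:5].CC[C:3](C)=[S:9]`

One change only: the ethyl group on C3 of `CCC(C)=S` is a methoxymethyl group in `COCC(C)=S`. Both molecules meet the same partner, `C=[N+]=[N-]`. Drawn out with labels, the ethyl member is `[CH2:7]=[N+:8]=[N-:5].CC[C:3](C)=[S:9]>>CC[C@@:3]1(C)[N:5]=[N:8][CH2:7][S:9]1` and the methoxymethyl member is `[CH2:7]=[N+:8]=[N-:5].COC[C:3](C)=[S:9]>>COC[C@:3]1(C)[N:5]=[N:8][CH2:7][S:9]1`.

Reading the drawings: two bonds form, C7-S9 and N5-C3. C7-N8 and S9-C3 each drop to a single bond. The atoms C3, N5, N8, C7 and S9 end up in a ring of five atoms. The swapped group is attached directly to C3, and C3 is the carbon where N5-C3 forms. The change therefore sits right on a reacting atom, with the difference between the two groups starting one atom out from C3.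

Open questions for later me: what does the swap do to the barrier? Does N5-C3 get any further relative to C7-S9 in one member? What charge sits on C3? Where does each step end?

Barrier first. Energies are given in electronic energy at ωB97M-V/def2-TZVP//B3LYP-D3(BJ)/def2-SVP in the gas phase, unless something else is named, and a barrier is counted from the separated molecules. For the pair, going from the ethyl member to the methoxymethyl member lowers the barrier in electronic energy above the separated molecules at ωB97M-V/def2-TZVP//B3LYP-D3(BJ)/def2-SVP in the gas phase by 1.1 kcal/mol, from 6.2 kcal/mol to 5.1 kcal/mol.

Now the transition states, one member at a time. By bond order is meant the Wiberg bond order in the IAO basis, by charge the IAO charge, at B3LYP-D3(BJ)/def2-SVP. The transition state is early in both members. The bond to ask about is N5-C3, the one forming at the carbon with the swapped group, and its partner in the comparison is C7-S9. Which of the two has come further in each member? At the transition state of the ethyl member, C7-S9 and N5-C3 are about equally far along, and C7-S9 and N5-C3 are about equally far along at the transition state of the methoxymethyl member.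

Next, the two members side by side: the two members are about the same in the share of its change in bond order that C7-S9 has made, the share of its change in bond order that N5-C3 has made, the charge on C7, the charge on N5 and the charge on S9, all at the transition state.

What remains is C3 itself, the atom bearing the swapped group. What charge does it carry at the saddle point in each case? The charge on C3 at the transition state of the ethyl member, -0.06 e, is more positive than that at the transition state of the methoxymethyl member, -0.09 e.

Then the end of the step, the ring of five atoms in both products. The reaction energy in electronic energy between the separate, relaxed molecules of the two sides at ωB97M-V/def2-TZVP//B3LYP-D3(BJ)/def2-SVP in the gas phase for the ethyl member, -36.1 kcal/mol, is higher than that for the methoxymethyl member, -37.3 kcal/mol.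

To close, the barrier from the method behind the geometries: the barrier in electronic energy above the separated molecules at B3LYP-D3(BJ)/def2-SVP in the gas phase for the ethyl member, 2.7 kcal/mol, is higher than that for the methoxymethyl member, 1.6 kcal/mol.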